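Start with the groups on the atoms that react. In `CC(=O)/[CH:4]=[N+:5](/C)[O-:1]`, C4 carries one hydrogen and an acetyl group, and it is double-bonded to N5. N5 carries a methyl group and O1; the formal positive charge sits on N5 and the formal negative charge on O1. In `CO[C:8]#[CH:3]`, C3 is the alkyne end that carries the hydrogen, and C8 is the alkyne end that carries the methoxy group. The drawn product is `CO[C:8]1=[CH:3][C@@H:4](C(C)=O)[N:5](C)[O:1]1`, with a ring of five atoms: one oxygen, one nitrogen and three carbons.

Reading across the drawing, C4-C3 forms and O1-C8 forms, so the alkyne carbon with the hydrogen ends up on the carbon with the acetyl group, and the carbon with the methoxy group ends up on the oxygen. C4-N5 drops to a single bond. C3-C8 is triple on the left and double on the right. The formal charges on N5 and O1 are gone on the right. C4 is now a ring carbon holding its hydrogen, the acetyl group, N5 and C3, and the drawing gives it a defined configuration. The methyl group stays on N5, and the methoxy group stays on C8.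

The step drawn here, read from left to right, is a 1,3-dipolar cycloaddition of a nitrone to an alkyne.

For the numbers, here the level is B3LYP-D3(BJ)/def2-SVP in the gas phase, energies are told in electronic energy and a barrier is measured from the complex of the two partners, save where something else is named. For the bonds, the bond orders are of Wiberg's kind, in the IAO basis. The path has a single stage.

Take the atom pairs that have to join, C4 with C3 and O1 with C8. For these two pairs, 4% into the stretch of the path in which the bonds change, the electronic energy at B3LYP-D3(BJ)/def2-SVP in the gas phase stands at 6.9 kcal/mol above the complex of the two partners; C4-C3 is 2.59 Å long (bond order 0.06), O1-C8 is 2.55 Å long (0.06).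

Where does the transition state lie? The transition state comes at 35% of the stretch of the path in which the bonds change.

How high is the climb to it? The calculation gives a barrier of 14.1 kcal/mol above the complex of the two partners, in electronic energy at B3LYP-D3(BJ)/def2-SVP in the gas phase. Beside it stands a barrier of 16.0 kcal/mol above the complex of the two partners, in electronic energy at ωB97M-V/def2-TZVP//B3LYP-D3(BJ)/def2-SVP in the gas phase.

Is this transition state early or late? Early or late is judged here by the bond orders: on average the two forming bonds have come 29% of their way at the transition state (early under 40%, late over 60%), which makes it early; the place on the way, in per cent of the stretch, is a second measure.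

Now look at the same atom pairs at the transition state. There, 35% into the stretch of the path in which the bonds change, the electronic energy at B3LYP-D3(BJ)/def2-SVP in the gas phase stands at 14.1 kcal/mol above the complex of the two partners; C4-C3 is 2.17 Å long (bond order 0.33), O1-C8 is 2.23 Å long (0.25).

At 35% of that stretch the path is not yet at its end: the energy there lies 61.4 kcal/mol above the minimum at the product end of the path. The computed step has a reaction energy that comes to -47.3 kcal/mol between the minima at the two ends of the path, in electronic energy at B3LYP-D3(BJ)/def2-SVP in the gas phase.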